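I start from the drawing: `N#CC[C:8]#[N+:4][S-:2].CS[CH:9]=[CH2:3]>>CS[C@H:9]1[C:8](CC#N)=[N:4][S:2][CH2:3]1`. C8 carries a cyanomethyl group and is bonded to N4, which is bonded to S2. C9 carries the methylthio group. C3 is a bare methylene end. Two bonds must form: C8-C9 and S2-C3. C9-C3 drops to a single bond, and C8-N4 drops from a triple to a double bond. The product `CS[C@@H]1CSN=C1CC#N` has a ring of five atoms.

The step drawn here, read from left to right, is a 1,3-dipolar cycloaddition of a nitrile sulfide to an alkene.

How high should the climb be? The forecaster reasoned that the cyanomethyl group would make C8 more electrophilic. It expected the methylthio group to put the nucleophilic character on C3. The forecaster reasoned that the electronically favoured pairing would join C8 to C3. The drawn step joins C8 to C9 instead, and the forecaster expected this regiochemistry to raise the barrier. The forecaster judged the dipole reactive enough for this channel to stay accessible.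

What about the energy released? The forecaster expected a release as the pi bonds of both partners gave way to new single bonds in the ring. It thought the weak bonding of the dipole would add to that release. It reasoned that the new sulfur-carbon bond would be weaker than a carbon-carbon bond and would temper the total.

I fix my terms now: barriers are counted from the separated molecules; unless something else is named they are given in electronic energy, in the gas phase, at ωB97M-V/def2-TZVP//B3LYP-D3(BJ)/def2-SVP.

I take the bare climb from the two molecules. It comes out as a barrier of 7.4 kcal/mol in electronic energy above the separated molecules at ωB97M-V/def2-TZVP//B3LYP-D3(BJ)/def2-SVP in the gas phase.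

The blind forecast of 13.0 kcal/mol for the barrier in electronic energy above the separated molecules at ωB97M-V/def2-TZVP//B3LYP-D3(BJ)/def2-SVP in the gas phase came out 5.6 kcal/mol too high.

I go on to the next kind of energy. The next rung is a barrier of 8.3 kcal/mol in electronic energy with zero-point energy above the separated molecules at ωB97M-V/def2-TZVP//B3LYP-D3(BJ)/def2-SVP in the gas phase.

The enthalpy of activation is the difference in heat content between the saddle point and the starting point, with vibrational, rotational and translational energy and the pressure-volume term counted in. For this step I write down a barrier of 7.9 kcal/mol in enthalpy above the separated molecules at ωB97M-V/def2-TZVP//B3LYP-D3(BJ)/def2-SVP in the gas phase.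

Free energy comes next, with a barrier of 20.7 kcal/mol in free energy (harmonic, 1 atm) above the separated molecules at ωB97M-V/def2-TZVP//B3LYP-D3(BJ)/def2-SVP in the gas phase. The low modes get their own treatment, and I land on a barrier of 21.5 kcal/mol in free energy (low modes after Grimme, 1 atm) above the separated molecules at ωB97M-V/def2-TZVP//B3LYP-D3(BJ)/def2-SVP in the gas phase.

The standard state is the remaining choice. The harmonic treatment brings a barrier of 18.8 kcal/mol in free energy (harmonic, 1 M) above the separated molecules at ωB97M-V/def2-TZVP//B3LYP-D3(BJ)/def2-SVP in the gas phase. The Grimme treatment brings a barrier of 19.6 kcal/mol in free energy (low modes after Grimme, 1 M) above the separated molecules at ωB97M-V/def2-TZVP//B3LYP-D3(BJ)/def2-SVP in the gas phase.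

Now the starting point. Counting afresh, I read a barrier of 15.4 kcal/mol in electronic energy above the complex of the two partners at ωB97M-V/def2-TZVP//B3LYP-D3(BJ)/def2-SVP in the gas phase. The same zero carries a barrier of 16.9 kcal/mol in free energy (low modes after Grimme, 1 atm) above the complex of the two partners at ωB97M-V/def2-TZVP//B3LYP-D3(BJ)/def2-SVP in the gas phase.

Where does the step lead? The two sides show a reaction energy in electronic energy between the separate, relaxed molecules of the two sides at ωB97M-V/def2-TZVP//B3LYP-D3(BJ)/def2-SVP in the gas phase that comes to -58.5 kcal/mol.

The blind forecast of -50.0 kcal/mol for the reaction energy in electronic energy between the separate, relaxed molecules of the two sides at ωB97M-V/def2-TZVP//B3LYP-D3(BJ)/def2-SVP in the gas phase came out 8.5 kcal/mol too high.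

The path has a reaction energy in electronic energy between the minima at the two ends of the path at ωB97M-V/def2-TZVP//B3LYP-D3(BJ)/def2-SVP in the gas phase that comes to -48.7 kcal/mol.

The path also has a reaction energy in electronic energy between the minima at the two ends of the path at B3LYP-D3(BJ)/def2-SVP in the gas phase that comes to -39.7 kcal/mol.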